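The structures come first: `C[C:2](C)=[CH:1][CH2:4][O:8][S@@:7](=O)c1ccc(Cl)cc1>>C[C:2](C)([CH:1]=[CH2:4])[S:7](=O)(c1ccc(Cl)cc1)=[O:8]`. The step drawn here, read from left to right, is a [2,3] rearrangement of an allyl sulfinate to an allyl sulfone. Two methyl groups sit on C2, and a double bond joins C2 to C1, which carries one hydrogen. C1 is bonded to the methylene carbon C4, and C4 is bonded to O8. O8 links this carbon chain to S7, the sulfur of the sulfinate group. Besides O8, S7 carries a doubly bonded oxygen and a benzene ring with a chlorine para to the sulfur, and the drawing gives S7 a defined configuration. In the reactant, the reacting atoms S7, O8, C4, C1 and C2 form an open chain, and its two ends, S7 and C2, are unbonded. On the product side the new bond is C2-S7, and the bond that is gone is C4-O8. C2 now bears its two methyl groups, C1 and S7, and it has no hydrogen. C1-C4 rises to a double bond, so C4 is the methylene end of a terminal alkene. C2-C1 drops to a single bond. O8, bonded to C4 and S7 on the reactant side, is bonded to S7 alone on the product side, and O8-S7 rises to a double bond. The product drawing has no configuration mark at S7, which now bears two doubly bonded oxygens, the chlorinated benzene ring and C2. The geometries come from B3LYP-D3(BJ)/def2-SVP and stay the same at both levels; a reaction energy is the difference between the reactant and the product, each at its lowest located minimum; the comparison is of electronic energies in the gas phase. At M06-2X/def2-TZVP this step's reaction energy is -9.5 kcal/mol; at ωB97M-V/def2-TZVP it is -11.6 kcal/mol: a shift of -2.1 kcal/mol. For this class (98 counted steps), shifts run from -2.4 kcal/mol to -1.8 kcal/mol in eight cases of ten, with a median of -2.1 kcal/mol; this step is not among those counted; it lies inside that span. For a further step in this class, the reaction energy at ωB97M-V/def2-TZVP is estimated as the one at M06-2X/def2-TZVP less 2.1 kcal/mol; 0.3 kcal/mol is the margin, as far as that span reaches from the median; that margin is on the change of level alone. Worked on this step, -9.5 kcal/mol less 2.1 kcal/mol makes -11.6 kcal/mol: the value at ωB97M-V/def2-TZVP, to the tenth; taken over unchanged, the value at M06-2X/def2-TZVP would lie 2.1 kcal/mol from the one at ωB97M-V/def2-TZVP.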